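The propyl member: `CCC[C:5]([C-:2](C(F)(F)F)[N+:6](C)=[CH2:4])=[O:7]>>CCC[C:5]1=[C:2](C(F)(F)F)[N:6](C)[CH2:4][O:7]1`

The acetoxymethyl member: `CC(=O)OC[C:5]([C-:2](C(F)(F)F)[N+:6](C)=[CH2:4])=[O:7]>>CC(=O)OC[C:5]1=[C:2](C(F)(F)F)[N:6](C)[CH2:4][O:7]1`

The pair shown is made of two reactions of a single class: each time, from left to right as drawn, a ring closure of an acyl azomethine ylide to a 4-oxazoline.

One change separates the two drawings: the group on C5 is propyl in the propyl member and acetoxymethyl in the acetoxymethyl member. The labelled atoms are the same in both, so I only need to write them out once. Left-hand side, an open chain: C4 is a methylene end, double-bonded to N6. N6 carries a methyl group and the formal plus charge, and is bonded to C2. C2 carries the formal minus charge and a trifluoromethyl group, and is bonded to C5. C5 is a carbonyl carbon, double-bonded to O7.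

Right-hand side: a neutral five-membered ring. Going round it from C5: C2, N6, C4, O7, and back to C5. C4-O7 forms and closes the ring. C2-C5 rises to a double bond. N6-C4 drops to a single bond. C5-O7 drops to a single bond. Both formal charges are gone.

The changed group stands directly on C5 on both sides, and C5 is an atom whose bonds change. On the left, C5 is the carbonyl carbon; on the right, it is the ring carbon double-bonded to C2 and singly bonded to O7. The acetoxymethyl group is attached through its methylene carbon, with its ester oxygen and acetyl part beyond that carbon.

Structures are not part of the comparison: reactants and products are those of B3LYP-D3(BJ)/def2-SVP, and so are the harmonic frequencies; reaction energies are ranked with their signs, the more negative being the lower, and not ranked at 1.0 kcal/mol or less apart; only the kind of energy changes; level and medium stay B3LYP-D3(BJ)/def2-SVP and the gas phase; a reaction energy is, for both members, the difference between the reactant and the product, each at its lowest located minimum, left-hand side subtracted from right-hand side; the conditions behind a free energy are an ideal gas at 1 atm for each molecule, and 298.15 K.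

Taken in electronic energy, the reaction energy is -11.6 kcal/mol in the propyl member's case and -8.6 kcal/mol in the acetoxymethyl member's: the propyl member is lower in reaction energy by 3.0 kcal/mol.

In free energy the reaction energy of the propyl member is -10.3 kcal/mol and that of the acetoxymethyl member -7.1 kcal/mol, so that the propyl member lies 3.2 kcal/mol lower.

Run the acetoxymethyl member's reaction forwards and the propyl member's backwards, on paper: the energy of that exchange is the acetoxymethyl member's reaction energy less the propyl member's.

Between electronic energy and free energy the shifts in reaction energy are +1.3 kcal/mol for the propyl member, +1.5 kcal/mol for the acetoxymethyl member; the difference was +3.0 kcal/mol and becomes +3.2 kcal/mol: a change of 0.2 kcal/mol.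

For this class the count runs over 30 pairs, which draw on 33 reactions: the median shift of a reaction energy is 1.3 kcal/mol in size, the median change of a difference 0.2 kcal/mol; eight in ten differences change by 0.6 kcal/mol or less; 23 pairs can be ranked in electronic energy, and in free energy the ranking is unchanged in 22, reversed in none and lost, as too close, in 1; the pairs counted for the class include this pair.

If a further pair from the class is to be judged, the difference in electronic energy serves as the estimate in free energy, to within 0.6 kcal/mol eight times out of ten; the ranking is kept in 22 of 23 ranked pairs; for a single reaction energy the median shift is 1.3 kcal/mol: at least twice a difference's 0.2 kcal/mol; whether the harmonic treatment is right in itself, these counts do not say.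

Carried over unchanged, this pair's difference would be off by 0.2 kcal/mol, within the 0.6 kcal/mol allowed; the ranking is the same both times: the propyl member lies lower in electronic energy and in free energy.

How often such an estimate holds was counted on some computed cases of the class; for further cases it may hold less often.

With the geometries unchanged, a better level, ωB97M-V/def2-TZVP, gives electronic reaction energies of -17.5 kcal/mol for the propyl member and -15.6 kcal/mol for the acetoxymethyl member.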